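`O=C[C@H:4]1[CH2:9][CH:1]=[N:7]1`

A formyl group sits on C4 in both structures of this step, `O=C[C@H:4]1[CH2:9][CH:1]=[N:7]1>>O=C/[CH:4]=[N:7]\[CH:1]=[CH2:9]`. Beside that group, C4 carries one hydrogen, and in the reactant `O=C[C@H:4]1[CH2:9][CH:1]=[N:7]1` it is a stereocentre. C9 is a methylene, joined to C4 and to C1. C1 carries one hydrogen. N7 carries neither a hydrogen nor a group, and its two neighbours in the reactant are C4 and C1. The formyl carbon is joined directly to C4, and its carbon-oxygen double bond is drawn alike on both sides.

The step drawn here, read from left to right, is a four-electron ring opening of a 1-azetine.

What is the reactant? It is a four-membered ring of three carbons and one nitrogen, with one double bond inside the ring and the formyl group outside it. The double bond joins C1 to N7. The single bonds of the ring are N7-C4, C9-C4 and C9-C1.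

What is the product? It is the open chain `[CH2:9]=[CH:1]/[N:7]=[CH:4]\C=O`. Read along the chain, the atoms run from the formyl carbon to C4, N7, C1 and C9. C4 is double-bonded to N7, and C1 is double-bonded to C9, which is now a terminal methylene. N7 stands between the two double bonds, and the formyl group stays on C4, where the stereocentre of the reactant has gone.

Which bonds change? C9-C4 breaks, and that is the one bond lost from the skeleton. C9-C1 rises to a double bond. N7-C4 rises to a double bond. C1-N7 drops to a single bond. The other three bonds of the ring stay as the links of the chain, and each of them changes its drawn order.

Does any hydrogen move? Each labelled atom keeps its hydrogens: one on C4, one on C1, two on C9.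

What shape does the saddle point between these two structures take? It has the formyl group turned s-trans to the forming N7-C4 double bond.

Counted from the minimum at the reactant end of the path, the energies are electronic, at B3LYP-D3(BJ)/def2-SVP in the gas phase; how far a bond has come is measured by the share made of its change in Wiberg bond order from end to end of the path. 25.3 kcal/mol up to the saddle point, -6.9 kcal/mol from end to end of the path. The saddle point in numbers: C9-C4 2.10 Å (bond order 0.54).

48%: so far the breaking bond has come at the saddle point; over 284 steps of the class, computed alike, the median is 46%, and the middle eight tenths run from 44% to 50%: this step lies inside that span. Of these steps the half with a reaction energy of -6.2 kcal/mol or under has its saddle points at a median of 45%, the other half at 47%: in this class the bonds have come less far at the saddle points of the more downhill steps; this step is of the more downhill half. Three classes, computed alike and ordered by their median reaction energies, each with that median and, behind it, the median of how far the bonds have come at its saddle points: a 1,3-dipolar cycloaddition of an azide to an alkyne, 145 steps: -66.6 kcal/mol, 22%; a 1,3-dipolar cycloaddition of an azimine to an alkene, 45 steps: -26.9 kcal/mol, 39%; this step's class, 284 steps: -6.2 kcal/mol, 46%. Within 4 points of the median of this step's class: there lie eight of ten or more of its steps, and so much a next step of the class has to allow for; less far the more downhill that next step is.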